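Which bonds break and which change in the step below, and what does the calculation give for it? In `O=[c:3]1[o:1][c:8](-c2ccc(C(F)F)s2)[n:9][s:7]1`, C8 bears a thiophene ring, joined through a carbon next to the thiophene sulfur, and the other carbon next to that sulfur bears a difluoromethyl group; C3 bears a carbonyl oxygen outside the ring. The step as drawn is `O=[c:3]1[o:1][c:8](-c2ccc(C(F)F)s2)[n:9][s:7]1>>O=[C:3]=[O:1].FC(F)c1ccc([C:8]#[N+:9][S-:7])s1`.

The step drawn here, read from left to right, is a loss of carbon dioxide from a 1,3,4-oxathiazol-2-one to a nitrile sulfide.

The reactant is a five-membered ring in which C3 stands between O1 and S7, and C8 stands between O1 and N9. The product side holds two separate molecules. One is carbon dioxide, `O=[C:3]=[O:1]`, made up of C3, O1 and the carbonyl oxygen. The other is the nitrile sulfide `FC(F)c1ccc([C:8]#[N+:9][S-:7])s1`, an open chain of C8, N9 and S7 with a formal positive charge on N9 and a formal negative charge on S7. Two bonds break: C8-O1 and S7-C3. Each bond on the product side joins atoms that are already neighbours in the reactant. C3-O1 rises to a double bond, and C8-N9 is drawn as a triple bond in the product. S7 ends with N9 as its one neighbour, and C3 ends with two oxygens as its neighbours.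

By reaction energy is meant the difference between the separate, relaxed molecules of the two sides; the two levels differ in how the energy is computed, not in the structures: the geometries are those of B3LYP-D3(BJ)/def2-SVP; the comparison is of electronic energies in the gas phase. For this step the calculation gives a reaction energy of 17.3 kcal/mol at M06-2X/def2-TZVP and of 22.2 kcal/mol at ωB97M-V/def2-TZVP; that is a shift of +4.9 kcal/mol. Over 261 counted steps of this class, the median shift is +4.7 kcal/mol and eight of ten fall between +4.4 kcal/mol and +5.0 kcal/mol; this step is among those counted and lies inside that span. On a further step of the class, add 4.7 kcal/mol to the value at M06-2X/def2-TZVP, and the result estimates that step's reaction energy at ωB97M-V/def2-TZVP, usually to within 0.3 kcal/mol, as far as that span reaches from the median; that margin is on the change of level alone. On this step: 17.3 kcal/mol plus 4.7 kcal/mol gives 22.0 kcal/mol; at ωB97M-V/def2-TZVP the calculation gives 22.2 kcal/mol, 0.2 kcal/mol away, inside the margin.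

How often such an estimate holds was counted on some computed cases of the class; for further cases it may hold less often.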